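How high is the barrier for turning this amide about its central bond? Here is the molecule: `[NH:8]([C:2]([C@@H:7]1[CH2:4]Cc2c(cc(OC)c(c2)O)[O:1]1)=[O:5])[c:6]1cccc[cH:3]1` A benzene ring with a methoxy and a hydroxy group is fused to a six-membered ring containing O1, and C7 in that ring is bonded to O1, C4 and the carbonyl carbon C2. C2 is bonded to O5 and N8, and N8 holds H8 and a phenyl ring through C6. The moving part is C2-N8. The motion is a turn about the carbon-nitrogen bond of an N-aryl amide. In the starting form H8 stands on the side of O5, and in the final form C6 does. OrbMol v2 (a neural network potential) produced both energies and geometries.

With the kind of step, the drawing and a short note on the start in hand, and no number, the forecaster took C2-N8 for an amide bond with partial double character, its lone pair on N8 feeding into the carbonyl. The start looked like the less favoured arrangement, with the aryl ring pressed against the crowded ring carbon C7, forced to twist and losing some conjugation. The end looked clearly downhill, by more than in a simple anilide, as the ring could lie almost flat, the ortho hydrogen on C3 could touch O5 weakly, H8 could reach toward O1, and the dipoles of O5 and O1 could oppose each other more comfortably. At the transition state, the forecaster reasoned, the lone pair left the carbonyl and N8 pyramidalised, while the aryl ring, competing for that lone pair in both minima, made amide resonance worth less than in an alkyl amide. The forecaster estimated the barrier from the stable form first, then subtracted the energy gap to reach the climb from the higher-lying start, with strain relief helping. The axis was expected to stretch once conjugation was lost, toward a single bond between a carbonyl carbon and nitrogen.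

Energies are gas-phase electronic energy, counted from the starting form. The path has a barrier of 15.1 kcal/mol. The barrier comes from one initial conformer. The guess of 12.0 kcal/mol for the barrier turned out 3.1 kcal/mol too low. Counted from the start, the final form is 5.7 kcal/mol lower. The guess of -6.0 kcal/mol for end minus start proved 0.3 kcal/mol too low. The calculation also gives a return barrier of 20.8 kcal/mol. At the top of the barrier C2-N8 comes to 1.44 Å; it is 1.37 Å in the starting form and 1.36 Å in the final form. The guess of 1.44 Å for the axis at the saddle point met the computed value. The total of the bond angles around N8 moves from 360° through about 340° at the top of the barrier to 360°. C2-O5 moves from 1.21 Å through 1.20 Å at the top of the barrier to 1.22 Å. In the starting form the torsion O5-C2-N8-H8 is about 5°, at the top of the barrier 71°, in the final form about 180°, and in the starting form the torsion O5-C2-N8-C6 is about -175°, at the top of the barrier -58°, in the final form about 0°. At the top of the barrier H8 and C6 straddle the carbonyl plane and lean toward O5. At the top of the barrier the contact H8···O1 stands at 3.6 Å; it is 3.7 Å in the starting form and 2.0 Å in the final form. OrbMol v2 was trained to match ωB97M-V in def2-TZVPD. A turn about C7-C2 comes with the motion: the torsion angle C4-C7-C2-O5 runs from about -15° in the starting form to -112° at the top of the barrier and to about -65° in the final form. A turn about N8-C6 comes with the motion: the departure from flat about N8-C6 is about 60° in the starting form, about 40° at the top of the barrier and about 0° in the final form. Only one of the two paths over the top was computed.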